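The question is how high the barrier stands and what the transition state looks like for `C=[CH:3]/[C:7](C)=[N:4]\[C:5](N)=O>>C[C:7]#[N:4].C=[CH:3][C:5](N)=O`.

Right away the forecaster reasoned that one molecule was falling apart into a nitrile and an acrylamide. The drawn structures fix the atoms involved. In `C=[CH:3]/[C:7](C)=[N:4]\[C:5](N)=O`, C7 carries a methyl group and the vinyl carbon C3, and it is joined by a double bond to N4, which in turn carries the carbamoyl carbon C5. On the right, `C[C:7]#[N:4]` holds C7 and N4, and `C=[CH:3][C:5](N)=O` holds C3 and C5. So C5-C3 forms, C7-C3 breaks and C5-N4 breaks, while C7-N4, drawn double on the left, is drawn triple on the right. C3 keeps its double bond to the methylene end on both sides.

The forecaster pictured a four-centre shift of the carbamoyl group across the bond from C3 to C7. It reasoned that such thermal shifts were costly because the transition state had to hold the breaking and forming bonds in a rhombus. Two features were thought to ease the cost. The forecaster argued that the lone pairs on the carbonyl oxygen and on nitrogen would let the carbamoyl carbon slide in the plane. The products were expected to be very stable, with a nitrile triple bond and a conjugated acrylamide. The forecaster judged that a strong carbon-nitrogen bond and a carbon-carbon bond would have to break at once. The methyl group on C7 was thought to give only mild help. The forecaster concluded that the costs would outweigh the two features and put a figure on the barrier.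

For the look of the transition state, the forecaster reasoned that bond making and bond breaking at C3 were coupled in one four-membered ring and that the driving force was large but not extreme. It concluded that the transition state should be central. Both C5-C3 and C7-C3 should be stretched to lengths between bonded and separated.

Now to the calculation. What follows is electronic energy at M06-2X/def2-TZVP on geometries from B3LYP-D3(BJ)/def2-SVP in the gas phase wherever nothing else is named, with each barrier counted from the minimum at the reactant end of the path. The saddle point of this step carries a single imaginary frequency of 943i cm-1. On the geometries optimised at B3LYP-D3(BJ)/def2-SVP, the saddle point's and those of the minima on both sides, the barrier in electronic energy above the minimum at the reactant end of the path in the gas phase comes to 95.7 kcal/mol at B3LYP-D3(BJ)/def2-SVP, 95.9 kcal/mol at ωB97M-V/def2-TZVP and 95.7 kcal/mol at M06-2X/def2-TZVP. The blind forecast of 46.0 kcal/mol for the barrier in electronic energy above the minimum at the reactant end of the path at M06-2X/def2-TZVP//B3LYP-D3(BJ)/def2-SVP in the gas phase lies 49.7 kcal/mol under the calculated value. Between the two ends of the path the step comes with a reaction energy in electronic energy between the minima at the two ends of the path at M06-2X/def2-TZVP//B3LYP-D3(BJ)/def2-SVP in the gas phase that comes to 2.3 kcal/mol. The step is slightly uphill between these minima, so the forecast of a large driving force does not hold in electronic energy at this level.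

The geometry answers the question of the lengths. The new bond in the acrylamide shows C5-C3 measuring 1.50 Å at the product end of the path, and the optimised saddle point has C5-C3 measuring 1.70 Å at the transition state. The forecast of 2.05 Å for C5-C3 is 0.35 Å longer than the calculated value. The bond to the vinyl carbon starts with C7-C3 measuring 1.49 Å at the reactant end of the path and stands at C7-C3 measuring 1.83 Å at the transition state. The forecast of 1.95 Å for C7-C3 is 0.12 Å longer than the calculated value and counts as a hit. C7-C3 at the transition state, 1.83 Å, is longer than C5-C3, 1.70 Å. The third bond shows C5-N4 measuring 1.41 Å at the reactant end of the path and then C5-N4 measuring 1.73 Å at the transition state.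

The electron count at the reacting atoms comes next. The bond orders are of Wiberg's kind, in the IAO basis and the charges are IAO charges, at B3LYP-D3(BJ)/def2-SVP. The two carbons that meet in the new bond carry -0.16 e on C3 at the reactant end of the path beside -0.22 e on C3 at the transition state, and 0.50 e on C5 at the reactant end of the path beside 0.49 e on C5 at the transition state. The saddle point has a C5-C3 bond order of 0.66, a C7-C3 bond order of 0.48 and a C5-N4 bond order of 0.55. Beside these stands a C7-N4 bond order of 2.16.

The motion across the saddle point involves all three forming and breaking bonds: C5-C3 makes up 33% of the stretching of the three forming and breaking bonds in the imaginary mode, C7-C3 makes up 33% of the stretching of the three forming and breaking bonds in the imaginary mode and C5-N4 makes up 34% of the stretching of the three forming and breaking bonds in the imaginary mode. The path has a single stage. C5-C3 stands at 66% of its change in bond order at the transition state, C7-C3 stands at 54% of its change in bond order and C5-N4 stands at 47% of its change in bond order. At the transition state, C5-N4 is less advanced than C5-C3. The three forming and breaking bonds have made 56% of their change in bond order on average at the transition state, with a synchronicity of 0.91 at the transition state. On the position of the saddle point along the path, the blind forecast that the transition state would be central holds: the saddle point is central.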